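`C[C:4]1(C)[O:5][CH:8]=[C:6]1c1cccc(C#N)c1>>C[C:4](C)=[C:6](c1cccc(C#N)c1)[CH:8]=[O:5]`

`CCC(=O)[C:6]1=[CH:8][O:5][C:4]1(C)C>>CCC(=O)[C:6]([CH:8]=[O:5])=[C:4](C)C`

The two reactions shown share their class: either one, taken from left to right as drawn, is a four-electron ring opening of a 2H-oxete.

Same in both: the left-hand side is a four-membered ring of one oxygen and three carbons, and the right-hand side is an open chain ending in an aldehyde. The labels carry across too. On the left, C4 holds two methyl groups and is bonded to O5 and C6; C6 is double-bonded to C8; C8 holds one hydrogen and is bonded to O5. On the right, C8 is the aldehyde carbon with O5 as its oxygen, and C4 is double-bonded to C6. Bond changes, told once for both: O5-C4 breaks, O5-C8 rises to a double bond, C6-C4 rises to a double bond, C8-C6 drops to a single bond. The one group changed sits on C6, an atom whose bonds change, on both sides of each reaction. In the 3-cyanophenyl member it is a benzene ring bonded to C6, with the cyano group meta to that bond, further off from the changing atoms. In the propanoyl member it is a propanoyl group bonded to C6 through its carbonyl carbon. On the right-hand side the group stands next to C4 and C8, each of them also an atom whose bonds change.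

The four numbers rest on the structures optimised in the gas phase; two reaction energies within 1.0 kcal/mol of each other are too close to call; otherwise the more negative one is named as the lower; right-hand side less left-hand side, taken between the reactant and the product, each at its lowest located minimum: that is either member's reaction energy; the reaction energies compared are electronic ones, from the single level B3LYP-D3(BJ)/def2-SVP.

For the reaction energy in the gas phase the calculation returns -18.6 kcal/mol for the 3-cyanophenyl member and -16.0 kcal/mol for the propanoyl member: a difference of 2.6 kcal/mol, and the 3-cyanophenyl member lies lower.

In a conductor-like polarizable continuum model of toluene the reaction energy of the 3-cyanophenyl member is -18.8 kcal/mol and that of the propanoyl member -16.5 kcal/mol; the two differ by 2.3 kcal/mol, with the 3-cyanophenyl member the lower.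

The difference, the propanoyl member's reaction energy less the 3-cyanophenyl member's, is itself a reaction energy: that of a formal exchange, the propanoyl member's reaction run forwards and the 3-cyanophenyl member's run backwards.

On going from the gas phase to the conductor-like model of toluene the reaction energy of the 3-cyanophenyl member shifts by -0.2 kcal/mol, the one of the propanoyl member by -0.5 kcal/mol; the difference reads +2.6 kcal/mol in the gas phase and +2.3 kcal/mol in the conductor-like model of toluene and so changes by 0.3 kcal/mol.

The count for this class covers 368 pairs built from 264 reactions: the median shift of a reaction energy is 0.5 kcal/mol in size, the median change of a difference 0.3 kcal/mol; eight in ten differences change by 0.6 kcal/mol or less; for the 303 pairs that can be ranked in the gas phase, the ranking in the conductor-like model of toluene is the same in 295, reversed in none and too close to call in 8; that count includes this pair.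

Given a further pair from this class, carry the difference in the gas phase over unchanged; eight times out of ten the difference in the conductor-like model of toluene lies within 0.6 kcal/mol of that; the ranking is kept in 295 of 303 ranked pairs; one reaction energy alone shifts by 0.5 kcal/mol in the median, more than the 0.3 kcal/mol of a difference but short of double; what is measured is the change of medium, not the error of the continuum model.

For this pair the rule is off by 0.3 kcal/mol, a miss within the 0.6 kcal/mol that covers eight pairs in ten; and the 3-cyanophenyl member keeps the lower reaction energy from the gas phase to the conductor-like model of toluene.

How often such an estimate holds was counted on some computed cases of the class; for further cases it may hold less often.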